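`[Pd:2]([C@@H:4]([CH2:6]c1c2c(n(c(n2)S)COC(CO)CO)ccc1Cl)C(OC)=O)(<-[C:3]1N(C=CN1c1c(cccc1C(C)C)C(C)C)c1c(C(C)C)cccc1C(C)C)[Cl:1]`

A: The organic partner is an alkyl group on Pd2: C4 is bonded to the metal and carries the ester group, and C6, bonded to C4, carries the chlorinated fused aromatic ring system. Here is the step: `[Pd:2]([C@@H:4]([CH2:6]c1c2c(n(c(n2)S)COC(CO)CO)ccc1Cl)C(OC)=O)(<-[C:3]1N(C=CN1c1c(cccc1C(C)C)C(C)C)c1c(C(C)C)cccc1C(C)C)[Cl:1]>>[PdH:2]<-1([Cl:1])(<-[C:3]2N(c3c(cccc3C(C)C)C(C)C)C=CN2c2c(C(C)C)cccc2C(C)C)<-[CH:4](C(=O)OC)=[CH:6]1c1c(Cl)ccc2n(COC(CO)CO)c(nc21)S`

B: The drawing shows a beta-hydride elimination at palladium.

A: An arrow in the drawing marks a ligand atom that lends electrons to the metal, and arrows from neighbouring carbons stand for one side-on hold.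

B: Behind both energies and geometries stands a neural network potential, OrbMol v2.

A: In the starting complex Pd2 bears a bis(diisopropylphenyl) imidazolylidene carbene and chloride. The drawing omits it, but at the start H6 and C6 are already held by Pd2, an agostic contact. As drawn, Pd2-H6 forms, and C6-H6 breaks; C6 joins Pd2 as part of the bound alkene.

B: A forecaster was given the structures, the kind of step and a remark on the starting form, and no number. It reasoned that the start was already bent towards the metal, with the site on Pd2 opened before the count began, and that only a short slide of H6 from C6 onto the metal remained, which pointed to a small barrier, though not a vanishing one, as the agostic contact was fairly strong and had to be given up. It thought C3, a strong donor opposite C4, weakened the Pd2-C4 bond and helped that carbon become an alkene end, while the chloride opposite the agostic site suited the new hydride. It took the ester on C4 as making the emerging alkene a good acceptor from the electron-rich metal, and it judged that the aryl ring on C6 and the diisopropylphenyl flanks hindered the alkene from sitting tight and turning. Trading a carbon-hydrogen and a metal-carbon sigma bond for a metal hydride and a pi bond, it reasoned, left the end a little above the start. A slightly uphill step then suggested a late saddle, with H6 almost fully a hydride on Pd2 and C6-H6 strongly stretched.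

A: OrbMol v2 approximates ωB97M-V/def2-TZVPD, and a small network taught at this level on similar steps corrected the electronic energies.

B: What came out for the climb?

A: The scale is gas-phase electronic energy, from the starting minimum. This step has an activation barrier of 1.9 kcal/mol. The barrier belongs to one starting conformer.

B: For the barrier the guess was 5.5 kcal/mol, 3.6 kcal/mol too high. The step ends 1.8 kcal/mol below its start. For the end minus the start the forecast stood at 3.0 kcal/mol, 4.8 kcal/mol too high.

A: In one direction, forward or back, the barrier is near the error of the method. Electronic energies include no zero-point energy, and a hydrogen moves in this step.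

B: What happens to the hydrogen at the saddle?

A: C6-H6 is 1.24 Å in the first minimum and 1.66 Å in the transition structure. On C6-H6 at the saddle point the forecaster gave 1.45 Å, which is 0.21 Å too short. Pd2-H6 is 1.55 Å at the transition state and 1.52 Å in the second minimum. For Pd2-H6 at the saddle the forecast came to 1.62 Å, 0.07 Å too long.

B: How do the remaining contacts move?

A: Pd2-C6 passes from 2.26 Å in the first minimum to 2.23 Å in the transition structure. In the first minimum Pd2-C4 is 2.05 Å, at the saddle point 2.15 Å, in the second minimum 2.28 Å. C4-C6 is 1.47 Å in the first minimum, 1.41 Å at the saddle point and 1.36 Å in the second minimum. At the saddle point Pd2-Cl1 measures 2.37 Å; it is 2.32 Å in the first minimum and 2.42 Å in the second minimum. Pd2-C3 measures 2.04 Å in the transition structure, against 2.08 Å in the first minimum and 1.99 Å in the second minimum.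

B: How is the product arranged?

A: At the end the two groups on the bound alkene stand on opposite sides of the double bond. At the start C4 stands across Pd2 from C3, at the end the former H6 from Cl1, and no rearranged form was examined.

B: The remaining steps of the cycle were left out.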